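`C[C:3](C)=[CH2:4].C#C[CH:9](C)[CH3:1]`

Two methyl groups sit on C3, and an ethynyl group and a methyl group sit on C9, in the reaction as drawn: `C[C:3](C)=[CH2:4].C#C[CH:9](C)[CH3:1]>>C#C[C:9](C)=[CH2:1].C[CH:3](C)[CH3:4]`. The bonds that change in this step: two carbon-hydrogen bonds form, two carbon-hydrogen bonds break, a carbon-carbon single bond becomes a double bond and a carbon-carbon double bond becomes a single bond; the members of its class, steps that start from two molecules, drawn from a public data set and recomputed here, share this pattern. For the class it counts which bonds change and which of them share an atom, nothing else in the molecules; no member has more than 10 non-hydrogen atoms.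

What are the two molecules? The first is an alkene, `[CH2:4]=[C:3](C)C`. Its C3 carries the two methyl groups and a double bond to C4, and C4 is a methylene end with two hydrogens. The second is a terminal alkyne, `C#C[CH:9](C)[CH3:1]`. Its C9 carries the ethynyl group, one plain methyl group, the hydrogen H9 and the carbon C1. C1 is a second methyl group on C9, and H1 is one of its three hydrogens.

Which bonds to hydrogen change? H9 is the single hydrogen on C9: H9-C9 breaks and the new bond C3-H9 forms. H1 belongs to C1: H1-C1 breaks and the new bond C4-H1 forms.

Which bonds between carbons change? In the same step, C9-C1 rises to a double bond and C3-C4 drops to a single bond. At the saddle point the reacting atoms C3, H9, C9, C1, H1 and C4 form a ring of six atoms.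

What is new in the products? In `C#C[C:9](=[CH2:1])C`, C1 is a methylene end on C9, beside the ethynyl group. In `C[CH:3](C)[CH3:4]`, C3 bears the former H9 and C4 is a methyl carbon bearing the former H1.

Measured from the separated molecules, the two barriers share one level, B3LYP-D3(BJ)/def2-SVP, which also gave geometries and harmonic frequencies; each gas counts as ideal, 1 atm, 298.15 K; in this class two molecules meet at the saddle point. To reach a free energy of activation the electronic barrier is corrected for zero-point energy, for thermal enthalpy and, through minus the temperature times its change, for entropy. This step has an electronic barrier of 40.9 kcal/mol; in free energy it stands at 49.9 kcal/mol: a correction of +9.0 kcal/mol. At the saddle point the two partners travel and tumble as one body; the free motion that is lost shows in the entropy term, +12.7 kcal/mol by itself. Four in five of 74 counted steps of the class show a correction from +7.2 kcal/mol to +9.0 kcal/mol, median +8.1 kcal/mol; this step's correction lies at the upper end of that range. On a further step of the class add 8.1 kcal/mol to the electronic barrier and keep a margin of 0.9 kcal/mol: that held in at least four of five counted steps. The rule's answer for this step is 49.0 kcal/mol, the calculated barrier 49.9 kcal/mol; they part by 0.9 kcal/mol: inside the margin. For steps of this kind the more reliable ωB97M-V/def2-TZVP puts the electronic barrier about 10 kcal/mol higher than B3LYP-D3(BJ)/def2-SVP does, which would make it about 51 kcal/mol for this step.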